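How far does the barrier of this step differ from one level of theory to the next?

Start with the ring of atoms in which the bonds change, and read it from the reaction as drawn: `O=C[C:2]([CH:5]=[CH2:3])=[CH2:4].Fc1ccc(C[CH:6]=[O:7])cc1>>O=C[C:2]1=[CH:5][CH2:3][C@@H:6](Cc2ccc(F)cc2)[O:7][CH2:4]1`. At the saddle point the reacting atoms form a ring of six atoms, C3, C5, C2, C4, O7 and C6, and the transition state is exo. Two bonds form, C3-C6 and C4-O7. Compare the two sides of the drawing: C5-C2 rises to a double bond, while C3-C5, C2-C4 and C6-O7 each drop to a single bond. The aldehyde group on C2 stands unchanged in the product, a six-membered ring that holds one oxygen.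

As drawn, from left to right, this step is a hetero-Diels-Alder reaction of a diene with a heterodienophile.

Two questions are open. How high is the barrier at the level where the geometries were found? And what do the other levels give for this same saddle point? The saddle point and the minima on both sides were optimised at B3LYP-D3(BJ)/def2-SVP, and every other level here is a single point on those geometries.

Here the level is B3LYP-D3(BJ)/def2-SVP in the gas phase, energies are told in electronic energy and a barrier is measured from the separated molecules, save where something else is named. The calculation gives a barrier of 14.9 kcal/mol at B3LYP-D3(BJ)/def2-SVP in the gas phase, in electronic energy, above the separated molecules. For the whole step it gives a -31.8 kcal/mol reaction energy at B3LYP-D3(BJ)/def2-SVP in the gas phase, in electronic energy, between the separate, relaxed molecules of the two sides.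

Now take the dispersion term away. That leaves a barrier of 24.4 kcal/mol at B3LYP/def2-SVP//B3LYP-D3(BJ)/def2-SVP in the gas phase, in electronic energy, above the separated molecules. Next to it stands a -25.4 kcal/mol reaction energy at B3LYP/def2-SVP//B3LYP-D3(BJ)/def2-SVP in the gas phase, in electronic energy, between the separate, relaxed molecules of the two sides. At B3LYP-D3(BJ)/def2-SVP, in electronic energy, the D3(BJ) dispersion term lowers the barrier, counted from the separated molecules, by 9.5 kcal/mol.

Another functional comes next, on two basis sets, one after the other. On the first, the saddle point carries a barrier of 19.4 kcal/mol at M06-2X/6-311+G(d,p)//B3LYP-D3(BJ)/def2-SVP in the gas phase, in electronic energy, above the separated molecules. The whole step carries a -33.6 kcal/mol reaction energy at M06-2X/6-311+G(d,p)//B3LYP-D3(BJ)/def2-SVP in the gas phase, in electronic energy, between the separate, relaxed molecules of the two sides. Against the level of the geometry, going from B3LYP-D3(BJ)/def2-SVP to M06-2X/6-311+G(d,p)//B3LYP-D3(BJ)/def2-SVP, in electronic energy in the gas phase, raises the barrier, counted from the separated molecules, by 4.5 kcal/mol.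

On the second basis set, the calculation arrives at a barrier of 20.7 kcal/mol at M06-2X/def2-TZVP//B3LYP-D3(BJ)/def2-SVP in the gas phase, in electronic energy, above the separated molecules. The step as a whole comes out with a -33.0 kcal/mol reaction energy at M06-2X/def2-TZVP//B3LYP-D3(BJ)/def2-SVP in the gas phase, in electronic energy, between the separate, relaxed molecules of the two sides. Once more against the level of the geometry, going from B3LYP-D3(BJ)/def2-SVP to M06-2X/def2-TZVP//B3LYP-D3(BJ)/def2-SVP, in electronic energy in the gas phase, raises the barrier, counted from the separated molecules, by 5.8 kcal/mol.

One functional remains. For the saddle point it yields a barrier of 12.8 kcal/mol at PBE0-D3(BJ)/def2-SVP//B3LYP-D3(BJ)/def2-SVP in the gas phase, in electronic energy, above the separated molecules. For the whole step it yields a -40.7 kcal/mol reaction energy at PBE0-D3(BJ)/def2-SVP//B3LYP-D3(BJ)/def2-SVP in the gas phase, in electronic energy, between the separate, relaxed molecules of the two sides. Set beside the level of the geometry, going from B3LYP-D3(BJ)/def2-SVP to PBE0-D3(BJ)/def2-SVP//B3LYP-D3(BJ)/def2-SVP, in electronic energy in the gas phase, lowers the barrier, counted from the separated molecules, by 2.1 kcal/mol.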